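`CN(C)C(=O)[C:9](/[CH:3]=[CH:4]\[CH:2]=[CH2:1])=[CH2:7]`

A dimethylamide group sits on C9, one of the reacting carbons, in the reaction drawn as `CN(C)C(=O)[C:9](/[CH:3]=[CH:4]\[CH:2]=[CH2:1])=[CH2:7]>>CN(C)C(=O)[C:9]1=[CH:3][CH:4]=[CH:2][CH2:1][CH2:7]1`. The step drawn here, read from left to right, is a 6 pi electrocyclic ring closure.

What else stands at the reacting atoms? C9 carries the carbonyl carbon of the dimethylamide group, and the nitrogen of that group bears two methyl groups. C3, C4 and C2 each bear one hydrogen. C7 and C1 are methylene ends, each with two hydrogens and no other group.

What is the reactant? It is an open chain of six carbons, running C7, C9, C3, C4, C2, C1, with the dimethylamide group as a branch on C9. Three double bonds lie along the chain: C9-C7, C4-C3 and C2-C1. The middle one, C4-C3, is drawn cis, with C9 and C2 on the same side of it.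

Which bonds change, and between which atoms? C1-C7 forms and joins the two ends of the chain. C2-C4 rises to a double bond, and C3-C9 rises to a double bond. C1-C2 drops to a single bond, C4-C3 drops to a single bond, and C9-C7 drops to a single bond. The carbonyl group, the nitrogen and its methyl groups are drawn alike on both sides of the arrow.

What is new in the product? It holds a six-membered ring of carbon atoms with two double bonds in it. C1 and C7 are now adjacent ring methylene groups, and the dimethylamide group stands on C9, a carbon of the double bond C3-C9.

Gas phase, electronic energies, barriers from the reactant at its lowest located minimum; the geometries come from B3LYP-D3(BJ)/def2-SVP. From M06-2X/def2-TZVP to ωB97M-V/def2-TZVP this step's barrier goes from 27.4 kcal/mol to 27.4 kcal/mol: by 0.0 kcal/mol. That move has a median of -0.4 kcal/mol in its class (171 steps computed alike) and runs from -1.0 kcal/mol to +0.2 kcal/mol in eight of ten: this step lies inside that span. The class's median move, -0.4 kcal/mol, is small: what counts on a next step of this class computed alike is the allowance: the barrier at M06-2X/def2-TZVP with the median added came within 0.6 kcal/mol of the barrier at ωB97M-V/def2-TZVP in eight of ten or more of these steps. For this step the sum is 27.0 kcal/mol and the barrier at ωB97M-V/def2-TZVP 27.4 kcal/mol: 0.4 kcal/mol apart, within the allowance; with nothing added the two barriers lie 0.0 kcal/mol apart; this step is one of the 171 steps counted.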